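`COc1ccc(/[CH:2]=[CH:4]/[CH2:7][SiH3:3])cc1>>COc1ccc([C@H:2]([CH:4]=[CH2:7])[SiH3:3])cc1`

`FC(F)(F)c1ccc(/[CH:2]=[CH:4]/[CH2:7][SiH3:3])cc1>>FC(F)(F)c1ccc([C@@H:2]([CH:4]=[CH2:7])[SiH3:3])cc1`

Read from left to right, both reactions drawn here are of one class: each is a 1,3-silyl shift of an allylsilane.

The single change between the two structures is one group on the benzene ring: the 4-methoxyphenyl member carries a methoxy group where the 4-(trifluoromethyl)phenyl member carries a trifluoromethyl group. The rest of the two molecules is drawn alike. Each reactant is a benzene ring with two substituents para to each other, the varied group and a three-carbon chain. The chain begins at C2, which bears the ring and is joined by a trans double bond to C4; C4 is joined to the methylene carbon C7, and C7 bears a silyl group through its silicon atom, Si3. In both reactions the Si3-C2 bond forms and the Si3-C7 bond breaks, while C4-C2 drops to a single bond and C7-C4 rises to a double bond. The ring carbon bonded to C2 stands next to a reacting atom; the varied group sits further off, on the ring carbon opposite it. Each product has Si3 on C2, which also bears the ring and a hydrogen, and a vinyl group made of C4 and C7, with C7 as its terminal methylene.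

The geometries come from B3LYP-D3(BJ)/def2-SVP for both levels; the kind of energy and the medium stay the same throughout: electronic energy, in the gas phase; the two barriers have the same kind of zero: the reactant at its lowest located minimum; a gap is called only where it is larger than 1.0 kcal/mol.

The 4-methoxyphenyl member comes to a barrier of 46.2 kcal/mol at M06-2X/def2-TZVP, the 4-(trifluoromethyl)phenyl member to one of 44.8 kcal/mol; between the two lies a gap of 1.4 kcal/mol, the 4-(trifluoromethyl)phenyl member being the lower.

At ωB97M-V/def2-TZVP the calculation gives 48.0 kcal/mol for the 4-methoxyphenyl member and 46.8 kcal/mol for the 4-(trifluoromethyl)phenyl member; the 4-(trifluoromethyl)phenyl member's is the lower by 1.2 kcal/mol.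

Going from M06-2X/def2-TZVP to ωB97M-V/def2-TZVP, the barrier of the 4-methoxyphenyl member moves by +1.8 kcal/mol, that of the 4-(trifluoromethyl)phenyl member by +2.0 kcal/mol; taken as the 4-(trifluoromethyl)phenyl member's barrier less the 4-methoxyphenyl member's, the gap is -1.4 kcal/mol at M06-2X/def2-TZVP and -1.2 kcal/mol at ωB97M-V/def2-TZVP, a move of 0.2 kcal/mol.

For the 245 pairs counted in this class, which 186 reactions make up, barriers move by 1.4 kcal/mol in the median, gaps by 0.2 kcal/mol, each taken without its sign; in eight of ten pairs the gap moves by 0.6 kcal/mol at most; among the 153 pairs with a called gap at M06-2X/def2-TZVP the order is the same at ωB97M-V/def2-TZVP for 140, the other way round for none and too close to call for 13; the count takes in this pair too.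

Should a further pair of this class come up, the gap at ωB97M-V/def2-TZVP is estimated as the gap at M06-2X/def2-TZVP, plus or minus 0.6 kcal/mol in eight cases of ten; against a gap's 0.2 kcal/mol, a barrier's own median move is 1.4 kcal/mol: twice as much or more; the 0.6 kcal/mol comes from the spread of the gaps' moves and says nothing of the error of either level.

This pair's own move of the gap, 0.2 kcal/mol, lies within the 0.6 kcal/mol that covers eight cases of ten; the order of the two holds, with the 4-(trifluoromethyl)phenyl member the lower at M06-2X/def2-TZVP as at ωB97M-V/def2-TZVP.

How often such an estimate holds was counted on some computed cases of the class; for further cases it may hold less often.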